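The forecaster thought at once of a four-centre rearrangement that would close a small carbocycle. I start from the same drawing. The reactant is `CC(C)(CCO)C(=O)O`, with labels `CC(C)(C[CH2:1]O)[C:5](=O)[OH:4]`. C1 is the carbon that bears a hydroxyl group and the hydrogen H1. C5 is the carboxyl carbon, and O4 is its hydroxyl oxygen. The products are `CC1(C)CC(O)C1=O` and water.

I list the changes. C1-C5 forms. O4-H1 forms. C1-H1 breaks. C5-O4 breaks. The reacting atoms C1, H1, O4 and C5 form a ring of four atoms at the transition state.

Now the forecaster's argument. The forecaster reasoned that a hydrogen on a saturated carbon would have to move to oxygen with no acid or base to help. It reasoned that the tight four-centre arrangement would give poor orbital overlap. The forecaster judged that the hydroxyl group on C1 and the two methyl groups would help only slightly against that cost. A very high barrier was therefore expected.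

On the geometry, the forecaster assumed that the step would cost energy overall. It reasoned that a strong carbon-oxygen bond would have to be given up. The transition state should then look like the products. The new carbon-carbon contact was expected to be already fairly short, and the new bond from oxygen to hydrogen was expected to be partly made. That is the whole forecast. I move to the calculation.

I take the geometry before any energy. I begin with the carbon-carbon bond. The optimised saddle point has C1-C5 measuring 2.11 Å at the transition state, and the ring bond ends as C1-C5 measuring 1.54 Å at the product end of the path. On this distance, the blind forecast of 2.05 Å for C1-C5 at the transition state was 0.06 Å too short, which counts as a hit.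

Next the hydrogen's new partner. The calculation finds O4-H1 measuring 1.20 Å, against O4-H1 measuring 0.97 Å at the product end of the path. The blind forecast of 1.25 Å for O4-H1 at the transition state was 0.05 Å too long, which counts as a hit.

The two breaking bonds complete the four-atom ring. The bond from carbon to hydrogen starts with C1-H1 measuring 1.11 Å at the reactant end of the path and reaches C1-H1 measuring 1.50 Å at the transition state. The bond to the leaving oxygen starts with C5-O4 measuring 1.35 Å at the reactant end of the path and reaches C5-O4 measuring 1.84 Å at the transition state.

How high is the saddle point? I need a convention for the energies: the level is M06-2X/def2-TZVP//B3LYP-D3(BJ)/def2-SVP in the gas phase and the energies are given in electronic energy, unless something else is named; a barrier is counted from the minimum at the reactant end of the path. I check how the methods spread: keeping the structures of the saddle point and of the minima on both sides as B3LYP-D3(BJ)/def2-SVP gave them, the barrier in electronic energy above the minimum at the reactant end of the path in the gas phase is 86.8 kcal/mol at B3LYP-D3(BJ)/def2-SVP, 90.1 kcal/mol at ωB97M-V/def2-TZVP and 92.0 kcal/mol at M06-2X/def2-TZVP. For the height of the climb, the blind forecast of 78.0 kcal/mol for the barrier in electronic energy above the minimum at the reactant end of the path at M06-2X/def2-TZVP//B3LYP-D3(BJ)/def2-SVP in the gas phase was 14.0 kcal/mol too low. The other end of the path lies at a reaction energy of 28.5 kcal/mol in electronic energy between the minima at the two ends of the path at M06-2X/def2-TZVP//B3LYP-D3(BJ)/def2-SVP in the gas phase.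

How far has each bond come at the top? I need bond orders for that, and the bond orders are of Wiberg's kind, in the IAO basis and the charges are IAO charges, at B3LYP-D3(BJ)/def2-SVP. I go bond by bond. C1-C5 has made 34% of its change in bond order at the transition state. O4-H1 has made 53% of its change in bond order. C1-H1 has made 67% of its change in bond order, and C5-O4 has made 61% of its change in bond order. I also note that along the path C1-H1 and O4-H1 change together, and along the path the bonds change in one stage. Then the average: on average the four forming and breaking bonds stand at 54% of their change in bond order at the transition state. Where the saddle point sits on the path is the remaining question, and the blind forecast that the transition state would be late does not hold: this is a central transition state.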